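Methyl member: `C/[N+:7]([CH2-:5])=[CH:2]/C.Cl[C:10]#[CH:8]>>C[N:7]1[CH2:5][C:10](Cl)=[CH:8][C@H:2]1C`

Acetyl member: `C/[N+:7]([CH2-:5])=[CH:2]/[C:1](C)=[O:3].Cl[C:10]#[CH:8]>>C[N:7]1[CH2:5][C:10](Cl)=[CH:8][C@H:2]1[C:1](C)=[O:3]`

Taken from left to right as drawn, the one reaction is a 1,3-dipolar cycloaddition of an azomethine ylide to an alkyne and so is the other.

One swap separates the two: the methyl group on C2 of the methyl member is an acetyl group in the acetyl member, attached through its carbonyl carbon C1, with O3 on C1. Left-hand side of each reaction: two separate molecules. One is the azomethine ylide, with a positive formal charge on N7, a double bond from N7 to C2, and a negative formal charge on the methylene carbon C5. The other is the alkyne, with chlorine on C10 and hydrogen on C8. Right-hand side of each: one molecule, a ring of five atoms running N7, C5, C10, C8, C2. Two new bonds are there that the left-hand side lacks: C2-C8 and C5-C10. No bond between two atoms is gone outright, and both formal charges have disappeared. What is lost is bond multiplicity: C2-N7, drawn double on the left, is drawn single on the right, and C8-C10, drawn triple on the left, is drawn double on the right. The swapped group sits directly on C2 on both sides, so it is on an atom whose bonds change: on the left it is on the carbon end of the double bond to N7, and on the right on the ring carbon between N7 and C8. In the acetyl member, C1 is next to that atom and O3 is further off.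

Neither the kind of energy nor the medium changes: each number is an electronic reaction energy in the gas phase; lower means further towards the negative; at 1.0 kcal/mol or less apart, two reaction energies are too close to call; both reaction energies are defined alike: the difference between the separate, relaxed molecules of the two sides, with the left-hand side subtracted; reactants and products keep the structures optimised at B3LYP-D3(BJ)/def2-SVP, at whichever level their energy is computed.

The methyl member has a reaction energy of -88.0 kcal/mol at M06-2X/def2-TZVP, the acetyl member one of -73.4 kcal/mol; the difference comes to 14.6 kcal/mol, and the lower value belongs to the methyl member.

Taken at ωB97M-V/def2-TZVP, the reaction energy is -93.3 kcal/mol in the methyl member's case and -78.7 kcal/mol in the acetyl member's; the two differ by 14.6 kcal/mol, with the methyl member the lower.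

The difference, the acetyl member's reaction energy less the methyl member's, is itself a reaction energy: that of a formal exchange, the acetyl member's reaction run forwards and the methyl member's run backwards.

The step from M06-2X/def2-TZVP to ωB97M-V/def2-TZVP changes the reaction energy of the methyl member by -5.3 kcal/mol and that of the acetyl member by -5.3 kcal/mol; the difference is +14.6 kcal/mol both times: unchanged to the tenth.

For 545 pairs from 374 reactions of the class, the median shift of a reaction energy is 5.4 kcal/mol in size, the median change of a difference 0.3 kcal/mol; eight in ten differences change by 0.9 kcal/mol or less; ranking is possible at M06-2X/def2-TZVP for 467 pairs: at ωB97M-V/def2-TZVP the ranking comes out the same in 461, opposite in none, too close to call in 6; this pair was itself counted.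

On a further pair from this class, estimate the difference at ωB97M-V/def2-TZVP by the one at M06-2X/def2-TZVP; eight times out of ten the two lie within 0.9 kcal/mol; the lower member stays the lower in 461 of 467 pairs that can be ranked; single reaction energies are shifted at least twice as much, 5.4 kcal/mol against 0.3 kcal/mol in the median; what is measured is the change of level, not the error of either level.

The rule holds exactly here: the difference is the same to the tenth at both settings; the ranking is the same both times: the methyl member lies lower at M06-2X/def2-TZVP and at ωB97M-V/def2-TZVP.

How often such an estimate holds was counted on some computed cases of the class; for further cases it may hold less often.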